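What could the forecaster see, and what stayed hidden? It saw two structures on the left of the arrow, one on the right, the bonds that change, the level and the medium; it saw no number of the calculation. Those structures are the only ground to stand on, and they come first. Partner A is `O=[C:7]=[CH:2]Cl`, which bears C2 and C7, and partner B is `[O:3]=[CH:5]CF`, which bears O3 and C5. In partner A, C7 carries a doubly bonded oxygen and a double bond to C2, and C2 carries the chlorine. In partner B, C5 carries a double bond to O3 and the fluoromethyl group. C2-C5 and C7-O3 form in this step. The product is drawn with a four-membered ring that bears a chlorine and a fluoromethyl group.

What can be reasoned from that alone? The forecaster reasoned that C7 would be the electrophilic centre and that O3 would attack it. It reasoned that C2 would bond to C5. It expected charge to separate at the transition state, with a positive end on C5 and a negative end on the fragment from partner A. The forecaster reasoned that the chlorine on C2 would ease the barrier. It thought that the fluoromethyl group would raise the barrier a little by weakening O3 as a nucleophile, and that the two effects would partly cancel. It expected the gas phase to offer nothing that would soften the charge separation, and from all this it guessed a figure for the barrier. For the geometry, the forecaster expected C7-O3 to be clearly advanced at the transition state and C2-C5 to be very long and hardly begun. It concluded that the transition state would be central, since one bond would be far along and the other only starting.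

A ruler is needed first: how long are the new bonds once the ring is closed? The calculation has C2-C5 measuring 1.55 Å at the product end of the path and C7-O3 measuring 1.37 Å. How wide are the same two gaps at the top of the climb? The optimised structure has C2-C5 measuring 2.25 Å at the transition state. The forecast of 2.50 Å for C2-C5 came out 0.25 Å too long. For the carbon-oxygen bond, the same structure has C7-O3 measuring 1.88 Å. The forecast of 1.72 Å for C7-O3 came out 0.16 Å too short.

Lengths leave a question open: how much bonding stands across those gaps? The bond orders are of Wiberg's kind, in the IAO basis and the charges are IAO charges, at B3LYP-D3(BJ)/def2-SVP. The computed values are a bond order of 0.29 for C2-C5 at the transition state and a bond order of 0.35 for C7-O3. The other two bonds that change show a bond order of 1.36 for C2-C7 and a bond order of 1.44 for C5-O3. Where on the path does that place the transition state? C2-C5 has covered 30% of the way to its product bond order, and C7-O3 has covered 33% of the way to its product bond order. The two forming bonds have made 31% of their change in bond order on average, with a synchronicity of 0.95 at the transition state. The blind forecast that the transition state would be central does not hold: the saddle point is early. The path has a single stage, and at the transition state, C7-O3 and C2-C5 are about equally far along.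

Does charge pass between the partners at this point? Partner A has given up 0.04 e of charge at the transition state, and partner B has taken up 0.04 e of charge at the transition state. For C7 the path has a charge of 0.43 e on C7 at the reactant end of the path and a charge of 0.45 e on C7 at the transition state. For O3 it has a charge of -0.38 e on O3 at the reactant end of the path and a charge of -0.42 e on O3 at the transition state.

Then the energy, which no inspection of a structure can settle. The level is M06-2X/def2-TZVP//B3LYP-D3(BJ)/def2-SVP in the gas phase and the energies are given in enthalpy, unless something else is named; a barrier is counted from the separated molecules. What does it cost to bend each partner into its shape at the transition state? The electronic distortion energy of partner B at B3LYP-D3(BJ)/def2-SVP in the gas phase, 6.0 kcal/mol, is smaller than that of partner A, 16.4 kcal/mol. Opposite these stands an electronic interaction energy of -8.4 kcal/mol between the two distorted partners at the transition state at B3LYP-D3(BJ)/def2-SVP in the gas phase. The step as a whole carries a -33.5 kcal/mol reaction energy in enthalpy between the separate, relaxed molecules of the two sides at M06-2X/def2-TZVP//B3LYP-D3(BJ)/def2-SVP in the gas phase. Does a continuum solvent matter for the climb? Going from the gas phase to the SMD (solvation model based on density) continuum model of acetonitrile at B3LYP-D3(BJ)/def2-SVP, in electronic energy, moves the barrier, counted from the separated molecules, by 0.1 kcal/mol, which counts as about the same. What remains to be asked is the height of the barrier, and how firmly it stands across methods. In the calculation, on the geometries optimised at B3LYP-D3(BJ)/def2-SVP, the saddle point's and those of the minima on both sides, the barrier in enthalpy above the separated molecules in the gas phase comes to 14.9 kcal/mol at B3LYP-D3(BJ)/def2-SVP, 18.7 kcal/mol at B3LYP/6-31G(d), 13.7 kcal/mol at B3LYP-D3(BJ)/6-31G(d), 21.5 kcal/mol at ωB97X-D/def2-TZVP and 20.0 kcal/mol at M06-2X/def2-TZVP. The blind forecast of 25.0 kcal/mol for the barrier in enthalpy above the separated molecules at M06-2X/def2-TZVP//B3LYP-D3(BJ)/def2-SVP in the gas phase came out 5.0 kcal/mol too high.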